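The forecaster could see two drawn structures, the list of bonds that change, and the method that was going to be used. It could see no energy, no optimised geometry and no bond order. What stood on the page was `CC[O-:3].[CH3:5][Br:4]>>CC[O:3][CH3:5].[Br-:4]`. An alkoxide with its formal negative charge on O3 meets a methyl group that carries a bromine atom. O3-C5 forms, C5-Br4 breaks, and the negative charge ends on Br4. To fix the names, partner A is `CC[O-:3]`, which bears O3, and partner B is `[CH3:5][Br:4]`, which bears Br4 and C5.

From the structures the forecaster reasoned that O3 would come in at C5 from the side opposite to Br4. It reasoned that a methyl carbon should be the easiest place for such a displacement, and that its three hydrogens would flatten readily on the way. The forecaster thought that the alkoxide, with its charge kept on one small atom, would stay reactive in a polar medium that offers no acidic protons. It thought that bromine would carry the departing charge comfortably, being a large and polarisable atom. With the count starting from the complex in which the anion already sits next to the methyl group, the forecaster expected a climb that would be easy to get over.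

On the look of the saddle point the forecaster argued from the energy balance. It reasoned that the step should release a great deal of energy, since the charge would move from oxygen to bromine and a strong carbon-oxygen bond would replace a weaker carbon-bromine bond. The forecaster concluded that the transition state should therefore come early, with the new bond still long and the old one stretched only in part. Its two guessed distances were meant to express just that.

Now to the optimised structures, geometry before energy. At the reactant end of the path the methyl bromide unit has C5-Br4 at 1.98 Å at the reactant end of the path, and the finished ether has O3-C5 at 1.42 Å at the product end of the path. The approach is close to a straight line, with an angle O3-C5-Br4 of 178° at the transition state. On the nucleophile side the saddle point shows O3-C5 at 2.31 Å at the transition state. For this distance, the forecast of 2.05 Å for O3-C5 is 0.26 Å shorter than the calculated value. On the leaving-group side the same structure has C5-Br4 at 2.23 Å. The forecast of 2.35 Å for C5-Br4 is 0.12 Å longer than the calculated value and counts as a hit.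

Distances are one way to see how much has happened at the saddle point, and bond orders are another; here the bond orders are of Wiberg's kind, in the IAO basis, at B3LYP-D3(BJ)/ma-def2-SVP (with p functions on hydrogen). The new contact appears as O3-C5 with a bond order of 0.24 at the transition state, the old one as C5-Br4 with a bond order of 0.69. Put as a share of the whole change, on average the two forming and breaking bonds stand at 26% of their change in bond order. Regarding the position of the saddle point along the way, the blind forecast that the transition state would be early holds: the saddle point is early.

That leaves the energies, and a word on how they are counted: unless something else is named, an energy here is an electronic energy at ωB97M-V/def2-TZVP on geometries from B3LYP-D3(BJ)/ma-def2-SVP (with p functions on hydrogen) in a conductor-like polarizable continuum model of acetonitrile, and a barrier is counted from the complex of the two partners; the geometries were optimised in that medium too. Between the two ends the calculation finds a reaction energy in electronic energy between the minima at the two ends of the path at ωB97M-V/def2-TZVP//B3LYP-D3(BJ)/ma-def2-SVP (with p functions on hydrogen) in a conductor-like polarizable continuum model of acetonitrile that comes to -50.0 kcal/mol. The climb out of the complex comes out as a barrier in electronic energy above the complex of the two partners at ωB97M-V/def2-TZVP//B3LYP-D3(BJ)/ma-def2-SVP (with p functions on hydrogen) in a conductor-like polarizable continuum model of acetonitrile that comes to 8.0 kcal/mol. As to that height, the blind forecast of 15.0 kcal/mol for the barrier in electronic energy above the complex of the two partners at ωB97M-V/def2-TZVP//B3LYP-D3(BJ)/ma-def2-SVP (with p functions on hydrogen) in a conductor-like polarizable continuum model of acetonitrile lies 7.0 kcal/mol over the calculated value.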